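`CC(C)[C:7]#[N+:6][O-:2].C[C:1](CO)=[CH2:3]`

Student: How high is the barrier of this cycloaddition, and how does the number depend on the level that is named beside it?

Tutor: Look at the ring of atoms in which the bonds change. At the saddle point the reacting atoms C7, N6, O2, C3 and C1 form a ring of five atoms. Three of them come from `CC(C)[C:7]#[N+:6][O-:2]`, where C7 bears the isopropyl group and is triply bonded to N6, which carries a positive formal charge and holds the negatively charged O2. The other two come from `C[C:1](CO)=[CH2:3]`, where C1 bears a methyl group and a hydroxymethyl group and C3 is the methylene end of the double bond. Two bonds form: C7-C1 is a new bond and O2-C3 is a new bond. C7-N6 drops to a double bond, and C1-C3 drops to a single bond. The product is `CC(C)[C:7]1=[N:6][O:2][CH2:3][C@:1]1(C)CO`, in which C1 has four different neighbours.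

The saddle point and the minima on both sides were optimised at B3LYP-D3(BJ)/def2-SVP, and the other two levels are single points on those structures. A convention is needed now: unless something else is named, an energy here is an electronic energy at B3LYP-D3(BJ)/def2-SVP in the gas phase, and a barrier is counted from the separated molecules.

What does each of the other levels do to the barrier? For the one, set against B3LYP-D3(BJ)/def2-SVP, ωB97M-V/def2-TZVP//B3LYP-D3(BJ)/def2-SVP raises the barrier, counted from the separated molecules, by 4.6 kcal/mol, both in electronic energy in the gas phase. For the other, set against B3LYP-D3(BJ)/def2-SVP, ωB97X-D/6-311+G(d,p)//B3LYP-D3(BJ)/def2-SVP raises the barrier, counted from the separated molecules, by 4.3 kcal/mol, both in electronic energy in the gas phase.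

How high, then, is the barrier under each name? The optimisation itself yields a barrier in electronic energy above the separated molecules at B3LYP-D3(BJ)/def2-SVP in the gas phase that comes to 11.3 kcal/mol. Next comes a barrier in electronic energy above the separated molecules at ωB97M-V/def2-TZVP//B3LYP-D3(BJ)/def2-SVP in the gas phase that comes to 15.9 kcal/mol. The remaining single point has a barrier in electronic energy above the separated molecules at ωB97X-D/6-311+G(d,p)//B3LYP-D3(BJ)/def2-SVP in the gas phase that comes to 15.6 kcal/mol.

And what of the energy of the whole step, from the two molecules to the ring compound? The geometry's own level finds a reaction energy in electronic energy between the separate, relaxed molecules of the two sides at B3LYP-D3(BJ)/def2-SVP in the gas phase that comes to -41.6 kcal/mol. The calculation then has a reaction energy in electronic energy between the separate, relaxed molecules of the two sides at ωB97M-V/def2-TZVP//B3LYP-D3(BJ)/def2-SVP in the gas phase that comes to -47.0 kcal/mol. The series closes with a reaction energy in electronic energy between the separate, relaxed molecules of the two sides at ωB97X-D/6-311+G(d,p)//B3LYP-D3(BJ)/def2-SVP in the gas phase that comes to -44.9 kcal/mol.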